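Which groups sit at the reacting atoms? In `CC(=O)[N-:7][N+:3](C)=[CH2:9]` an acetyl group stands on N7 and a methyl group on N3, and C9 is a methylene end. In `CC(=O)N[CH:2]=[CH2:1]` an acetamido group stands on C2, and C1 is a methylene end. The product is `CC(=O)N[C@H:2]1[CH2:9][N:3](C)[N:7](C(C)=O)[CH2:1]1`.

The step drawn here, read from left to right, is a 1,3-dipolar cycloaddition of an azomethine imine to an alkene.

What is each molecule? The dipole is a neutral molecule overall, with a formal positive charge on N3, its middle atom, and a formal negative charge on N7. C9 and N7 are its two ends. The alkene is a vinyl amide: its amide nitrogen is attached to C2, and C2 and C1 are its two ends. The product is a pyrazolidine with no formal charges. Its ring has five atoms: N3, N7 and three carbons.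

Which bonds are new, and what becomes of the double bonds? C9-C2 forms between the methylene end of the dipole and the carbon that bears the acetamido group. N7-C1 forms between the acetylated nitrogen and the methylene end of the alkene. C9-N3 drops to a single bond, and C2-C1 drops to a single bond.

What does the product show at C2? As drawn, C2 is a stereocentre, the one in the molecule, and it carries a hydrogen, the acetamido group and two ring carbons.

The energies are electronic, in the gas phase; one set of geometries, optimised at B3LYP-D3(BJ)/def2-SVP, serves both levels; a reaction energy is the difference between the separate, relaxed molecules of the two sides.

This step's reaction energy reads -42.9 kcal/mol at B3LYP-D3(BJ)/def2-SVP and -35.4 kcal/mol at B3LYP-D3(BJ)/def2-TZVP: a shift of +7.5 kcal/mol.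

Over 238 counted steps of this class, the shift has its median at +8.8 kcal/mol; +8.0 kcal/mol to +10.1 kcal/mol holds eight of ten; this step, one of those counted, lies under that span.

As to a further step of the class, its reaction energy at B3LYP-D3(BJ)/def2-SVP plus 8.8 kcal/mol stands for the one at B3LYP-D3(BJ)/def2-TZVP, with a margin of 1.3 kcal/mol, that span's farthest reach from its median; the margin tells how well the one level can stand in for the other in this class, not how accurate either is.

Worked on this step, -42.9 kcal/mol plus 8.8 kcal/mol makes -34.1 kcal/mol; the value computed at B3LYP-D3(BJ)/def2-TZVP is -35.4 kcal/mol; the two values lie 1.3 kcal/mol apart, inside the margin; since the margin is the span's longer side, a step beyond the end nearer the median can still lie inside it.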